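`CO[C@H:3]1[CH2:1][C:6](C(F)(F)F)=[N:4]1>>CO/[CH:3]=[N:4]/[C:6](C(F)(F)F)=[CH2:1]` and `CC[C@@H:3]1[CH2:1][C:6](C(F)(F)F)=[N:4]1>>CC/[CH:3]=[N:4]/[C:6](C(F)(F)F)=[CH2:1]`

The pair shown is made of two reactions of a single class: from left to right as drawn, a four-electron ring opening of a 1-azetine each time.

The methoxy member carries a methoxy group on C3 and the ethyl member an ethyl group there, and that is the single change between the two structures. The left-hand side of each reaction is a four-membered ring of C1, C3, N4 and C6, with a double bond between C6 and N4 and a trifluoromethyl group on C6. C1 is the ring methylene, and C3 bears one hydrogen and the varied group. The right-hand side of each is an open chain with its atoms in the order C1, C6, N4, C3, and C1 is now a terminal methylene. Every pair of these atoms bonded on the right-hand side is already bonded on the left-hand side, so no new connection appears. The C1-C3 bond breaks. C1-C6 rises to a double bond, N4-C3 rises to a double bond, and C6-N4 drops to a single bond. On both sides the varied group is attached directly to C3, an atom whose bonds change: through its oxygen in the methoxy member, through its methylene carbon in the ethyl member. On the left-hand side C3 is a ring atom; on the right-hand side it is the chain end, double-bonded to N4.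

The four reaction energies are electronic energies, computed at B3LYP-D3(BJ)/def2-SVP; reaction energies are ranked with their signs, the more negative being the lower, and not ranked at 1.0 kcal/mol or less apart; a reaction energy is, for both members, the difference between the reactant and the product, each at its lowest located minimum, left-hand side subtracted from right-hand side; in the solvent model no structure is relaxed again: reactants and products stand as optimised in the gas phase.

The methoxy member's reaction energy in the gas phase amounts to -21.1 kcal/mol, the ethyl member's to -10.2 kcal/mol: a difference of 10.9 kcal/mol, and the methoxy member lies lower.

In a conductor-like polarizable continuum model of acetonitrile the methoxy member shows a reaction energy of -19.4 kcal/mol, the ethyl member one of -9.7 kcal/mol: a difference of 9.7 kcal/mol, and the methoxy member lies lower.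

The difference, the ethyl member's reaction energy less the methoxy member's, is itself a reaction energy: that of a formal exchange, the ethyl member's reaction run forwards and the methoxy member's run backwards.

As the medium changes, the methoxy member's reaction energy shifts by +1.7 kcal/mol, the ethyl member's by +0.5 kcal/mol; that takes the difference from +10.9 kcal/mol to +9.7 kcal/mol: a change of 1.2 kcal/mol.

For 313 pairs from 264 reactions of the class, the median shift of a reaction energy is 0.9 kcal/mol in size, the median change of a difference 0.4 kcal/mol; eight in ten differences change by 0.8 kcal/mol or less; a lower member is named in the gas phase in 232 pairs; in the conductor-like model of acetonitrile that member stays lower in 218, gives way in none, and the call is too close in 14; this pair is part of that count.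

Looking ahead to the next pair of this class, carry the difference in the gas phase over unchanged; eight times out of ten the difference in the conductor-like model of acetonitrile lies within 0.8 kcal/mol of that; in 218 of the 232 ranked pairs the lower member stays the same; the 0.4 kcal/mol of a difference compares with 0.9 kcal/mol for a reaction energy on its own: at least double; the counts compare one setting with the other and give no verdict on the continuum model.

This pair's own difference changes by 1.2 kcal/mol between the two settings, outside the rule's 0.8 kcal/mol; the methoxy member stays the lower member, in the gas phase and in the conductor-like model of acetonitrile.

How often such an estimate holds was counted on some computed cases of the class; for further cases it may hold less often.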